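Notes to self, for re-reading later. What the forecaster had in front of it: the structures, the bonds that change, the level, the medium and the question asked. What it did not have: any number from the calculation.

The step as drawn: `C[C:9]#[N+:5][CH2-:7].CC(C)[C:4]#[C:3]C>>CC(C)[C:4]1=[C:3](C)[CH2:7][N:5]=[C:9]1C`.

As drawn, from left to right, this step is a 1,3-dipolar cycloaddition of a nitrile ylide to an alkyne.

Partner A is `[CH2-:7][N+:5]#[C:9]C`, which bears N5, C7 and C9, and partner B is `C[C:3]#[C:4]C(C)C`, which bears C3 and C4.

Reading the drawing first. Partner A is a three-atom chain of C7, N5 and C9, with a methyl group on C9. C7 carries the formal negative charge and N5 the positive one. Partner B has a triple bond between C3 and C4, with a methyl group on C3 and an isopropyl group on C4. Two bonds form: C9-C4 and C7-C3. The product is a five-membered ring. Going round that ring, C4 and C3 are joined by a double bond, N5 and C9 are joined by another, and C7 is a saturated methylene carbon between C3 and N5.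

Now the forecast, from the structures alone. The forecaster reasoned that the ylide should be a very reactive dipole with a high-lying occupied frontier orbital. It expected such a dipole to react readily even with an unactivated alkyne. The forecaster thought that an alkyne with no activating group should still push the barrier up. It also expected the isopropyl group on C4 to add some cost to approach at that carbon. The forecaster concluded that the barrier above the separated molecules should come out above that of the parent systems.

On the lengths, the forecaster pictured C7 as the nucleophilic end attacking C3, with an electrophilic C9 trailing toward C4 (a polarity that is probably mistaken, as the nucleophilic end of a simple nitrile ylide is usually the nitrile carbon, here C9). That picture should make C7-C3 the shorter forming bond at the transition state and C9-C4 the longer one. The forecaster reasoned that the supposed electronic bias and the isopropyl group next to C4 should both stretch C9-C4.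

On the position of the saddle point, the forecaster argued that turning a triple bond and a high-energy dipole into a ring with two new sigma bonds should be strongly exothermic. It concluded that the transition state should sit early, with both forming bonds still long.

Now the calculation, starting with the geometry of the saddle point. The optimised structure has C9-C4 measuring 2.45 Å at the transition state. The forecast of 2.70 Å for C9-C4 was 0.25 Å too long. The second forming bond comes in with C7-C3 measuring 2.49 Å. The forecast of 2.25 Å for C7-C3 was 0.24 Å too short. Side by side, C7-C3 at the transition state, 2.49 Å, is longer than C9-C4, 2.45 Å. For scale, the finished ring has C9-C4 measuring 1.49 Å at the product end of the path and C7-C3 measuring 1.51 Å.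

Next, the energies. Energies are given in electronic energy at ωB97M-V/def2-TZVP//B3LYP-D3(BJ)/def2-SVP in the gas phase and a barrier is counted from the separated molecules, unless something else is named. The step as a whole comes to a -93.2 kcal/mol reaction energy at ωB97M-V/def2-TZVP//B3LYP-D3(BJ)/def2-SVP in the gas phase, in electronic energy, between the separate, relaxed molecules of the two sides.

What does the climb cost each partner? The electronic distortion energy of partner A at B3LYP-D3(BJ)/def2-SVP in the gas phase, 10.6 kcal/mol, is larger than that of partner B, 8.9 kcal/mol. The 10.6 kcal/mol of electronic energy to distort partner A, the 8.9 kcal/mol of electronic energy to distort partner B and the electronic interaction energy of -10.9 kcal/mol between them add up to the barrier of 8.6 kcal/mol in electronic energy above the separated molecules at B3LYP-D3(BJ)/def2-SVP in the gas phase.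

Two continuum media are worth noting down. Going from the gas phase to the SMD (solvation model based on density) continuum model of acetonitrile at B3LYP-D3(BJ)/def2-SVP, in electronic energy, raises the barrier, counted from the separated molecules, by 2.3 kcal/mol. Going from the gas phase to the SMD (solvation model based on density) continuum model of toluene at B3LYP-D3(BJ)/def2-SVP, in electronic energy, raises the barrier, counted from the separated molecules, by 2.0 kcal/mol.

Back to the gas phase for the height itself. Level after level on the same structures (the saddle point and the minima on both sides, from B3LYP-D3(BJ)/def2-SVP), the barrier in electronic energy above the separated molecules in the gas phase reads 8.6 kcal/mol at B3LYP-D3(BJ)/def2-SVP, 6.8 kcal/mol at B3LYP-D3(BJ)/6-31G(d), 10.7 kcal/mol at ωB97X-D/def2-SVP, 12.5 kcal/mol at ωB97X-D/def2-TZVP and 11.1 kcal/mol at ωB97M-V/def2-TZVP. The blind forecast of 13.0 kcal/mol for the barrier in electronic energy above the separated molecules at ωB97M-V/def2-TZVP//B3LYP-D3(BJ)/def2-SVP in the gas phase was 1.9 kcal/mol too high, which counts as a hit.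

The remaining question: how far have the bonds come at the saddle point? By bond order is meant the Wiberg bond order in the IAO basis, by charge the IAO charge, at B3LYP-D3(BJ)/def2-SVP. The two forming bonds show C9-C4 with a bond order of 0.20 at the transition state and C7-C3 with a bond order of 0.20. The same structure has C4-C3 with a bond order of 2.58 and C7-N5 with a bond order of 1.46. Between the partners, partner A has given up 0.10 e of charge at the transition state, and partner B has taken up 0.10 e of charge at the transition state. C9-C4 has made 19% of its change in bond order at the transition state, and C7-C3 has made 20% of its change in bond order. On average the two forming bonds stand at 19% of their change in bond order. C7-C3 and C9-C4 are about equally far along at the transition state. The path has a single stage. The blind forecast that the transition state would be early holds: the saddle point is early.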